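Start with what sits on the reacting atoms in `CCC/[C:1](C)=[S+:6]/[O-:9].C[C:7]#[CH:2]>>CCC[C@@:1]1(C)[S:6][O:9][CH:2]=[C:7]1C`. C1 carries a propyl group and a methyl group and is double-bonded to S6, and S6 carries O9. In the other partner, C7 carries a methyl group, C2 carries a single hydrogen, and a triple bond joins the two.

The step drawn here, read from left to right, is a 1,3-dipolar cycloaddition of a sulfine (a thiocarbonyl oxide) to an alkyne.

Two bonds form, C1-C7 and O9-C2, and they close a ring of five atoms in the product. C1-S6 drops to a single bond. C7-C2 is left as a double bond in the ring.

The forecaster reasoned that propyne would be a poor partner for the sulfine. It reasoned that only the methyl group on C7 would give the alkyne any electronic bias. The forecaster expected the attack of C7 at C1 to bring three substituents together at the new bond. It thought that this carbon end would count for more than the pairing of O9 with C2. For the whole step, the forecaster reasoned that two new single bonds would outweigh the loss of a weak carbon-sulfur pi bond and one alkyne pi bond. It also expected relief of the charge separation in the sulfine to add to the driving force.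

The first question is how high the climb is. What follows is electronic energy at ωB97M-V/def2-TZVP on geometries from B3LYP-D3(BJ)/def2-SVP in the gas phase wherever nothing else is named, with each barrier counted from the separated molecules. The calculation puts the saddle point at a 27.8 kcal/mol barrier in electronic energy above the separated molecules at ωB97M-V/def2-TZVP//B3LYP-D3(BJ)/def2-SVP in the gas phase. The blind forecast of 24.0 kcal/mol for the barrier in electronic energy above the separated molecules at ωB97M-V/def2-TZVP//B3LYP-D3(BJ)/def2-SVP in the gas phase was 3.8 kcal/mol too low.

The same saddle point can be read a second way. It stands at a 31.6 kcal/mol barrier in electronic energy above the complex of the two partners at ωB97M-V/def2-TZVP//B3LYP-D3(BJ)/def2-SVP in the gas phase. Counted from the complex of the two partners the barrier in electronic energy at B3LYP-D3(BJ)/def2-SVP in the gas phase is 6.1 kcal/mol higher than counted from the separated molecules. Keep basis-set superposition in mind: with a double-zeta basis, partners that sit close use each other's basis functions, so the complex and the saddle point both come out a few kcal/mol too low relative to the separated molecules.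

Now keep the geometries fixed and change only the method and the basis set. Side by side, the barrier in electronic energy above the separated molecules in the gas phase, always with the saddle point and the minima on both sides as optimised at B3LYP-D3(BJ)/def2-SVP, comes to 18.0 kcal/mol at B3LYP-D3(BJ)/def2-SVP, 17.3 kcal/mol at B3LYP-D3(BJ)/6-31G(d), 17.6 kcal/mol at PBE0-D3(BJ)/def2-SVP, 24.7 kcal/mol at PBE0-D3(BJ)/def2-TZVP and 27.8 kcal/mol at ωB97M-V/def2-TZVP. One swap touches the basis set alone: in electronic energy in the gas phase, the change from B3LYP-D3(BJ)/def2-SVP to B3LYP-D3(BJ)/6-31G(d)//B3LYP-D3(BJ)/def2-SVP moves the barrier, counted from the separated molecules, by 0.7 kcal/mol, which counts as about the same. Another swap touches the functional alone: in electronic energy in the gas phase, the change from B3LYP-D3(BJ)/def2-SVP to PBE0-D3(BJ)/def2-SVP//B3LYP-D3(BJ)/def2-SVP moves the barrier, counted from the separated molecules, by 0.4 kcal/mol, which counts as about the same. A third swap changes both the functional and the basis set: in electronic energy in the gas phase, the change from B3LYP-D3(BJ)/def2-SVP to PBE0-D3(BJ)/def2-TZVP//B3LYP-D3(BJ)/def2-SVP raises the barrier, counted from the separated molecules, by 6.7 kcal/mol.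

That leaves where the step leads. The path ends with a -41.2 kcal/mol reaction energy in electronic energy between the minima at the two ends of the path at ωB97M-V/def2-TZVP//B3LYP-D3(BJ)/def2-SVP in the gas phase. The geometry's own level gives a -50.0 kcal/mol reaction energy in electronic energy between the minima at the two ends of the path at B3LYP-D3(BJ)/def2-SVP in the gas phase. The separated species show a -45.9 kcal/mol reaction energy in electronic energy between the separate, relaxed molecules of the two sides at ωB97M-V/def2-TZVP//B3LYP-D3(BJ)/def2-SVP in the gas phase. The blind forecast of -33.0 kcal/mol for the reaction energy in electronic energy between the separate, relaxed molecules of the two sides at ωB97M-V/def2-TZVP//B3LYP-D3(BJ)/def2-SVP in the gas phase was 12.9 kcal/mol too high.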